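Which groups sit on and next to the reacting atoms of this step, `C/[CH:9]=[N:7]\[C:4](O)=[N:6]\N>>C[CH:9]1[N:6](N)[C:4](O)=[N:7]1`? C9 carries a methyl group and a hydrogen. C4 carries a hydroxyl group. N6 carries an amino group, and N7 stands between C9 and C4 with nothing further on it. The steps of its class are taken from two public data sets and computed anew: those in which the same pattern of bonds between the same elements forms, breaks and changes in order.

What kind of molecule is the reactant? It is an open chain. From the methyl end it runs through C9, N7, C4 and N6 to the amino nitrogen. C9-N7 is a double bond, C4-N7 a single bond and C4-N6 a double bond, so two carbon-nitrogen double bonds stand in the chain, joined through that single bond. C9 and N6 are the two ends of this stretch, and in the reactant they are linked only through N7 and C4.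

Which bonds change? One bond forms: C9-N6, between those two ends. C9-N7 drops to a single bond. C4-N7 rises to a double bond. C4-N6 drops to a single bond. None of the bonds of the reactant breaks, and no hydrogen moves to another atom. At the saddle point C9, N7, C4 and N6 form a ring of four atoms.

What is new in the product, `C[CH:9]1[N:7]=[C:4](O)[N:6]1N`? It holds a ring closed by the new bond C9-N6, and the one double bond left in that ring is C4-N7. C9 now bears two nitrogens beside its methyl group and its hydrogen. N6 now bears C9, C4 and its amino group, all through single bonds.

Counted from the minimum at the reactant end of the path: electronic energies, gas phase, geometries from B3LYP-D3(BJ)/def2-SVP throughout. From M06-2X/def2-TZVP to ωB97M-V/def2-TZVP this step's barrier goes from 36.4 kcal/mol to 34.5 kcal/mol: by -1.9 kcal/mol. Eight of ten of the 33 steps of its class computed alike show a move between -2.3 kcal/mol and -1.4 kcal/mol, with a median of -1.9 kcal/mol: this step lies inside that span. In eight of ten or more of these steps the class's median, added to the barrier at M06-2X/def2-TZVP, gave the barrier at ωB97M-V/def2-TZVP to within 0.5 kcal/mol: on a next step of the class computed alike allow for that much. For this step the sum is 34.5 kcal/mol and the barrier at ωB97M-V/def2-TZVP 34.5 kcal/mol: 0.0 kcal/mol apart, within the allowance; with nothing added the two barriers lie 1.9 kcal/mol apart; this step is one of the 33 steps counted.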